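`Cc1cccc([C:4]#[N+:8][S-:9])c1.CO[CH:3]=[CH2:2]`

A methoxy group stands on C3 and an aryl ring stands on C4 in the reaction `Cc1cccc([C:4]#[N+:8][S-:9])c1.CO[CH:3]=[CH2:2]>>CO[C@@H:3]1[S:9][N:8]=[C:4](c2cccc(C)c2)[CH2:2]1`. As drawn, from left to right, this step is a 1,3-dipolar cycloaddition of a nitrile sulfide to an alkene. In the nitrile sulfide `Cc1cccc([C:4]#[N+:8][S-:9])c1`, the chain of reacting atoms runs C4, N8, S9 and ends in sulfur: C4 is joined to N8 by a triple bond, N8 carries a formal positive charge, and S9, bound to N8 alone, carries a formal negative charge. C4 has no hydrogen; its one other neighbour is the aryl ring, which carries a methyl group meta to C4. The alkene `[CH2:2]=[CH:3]OC` is methyl vinyl ether. The two ends of its C2-C3 double bond differ: C3 bears the methoxy oxygen and one hydrogen, whereas C2 is a methylene end with two hydrogens and no other group. Two bonds form in this step, and they join the ends of the two molecules: C4-C2 forms between the nitrile carbon and the methylene end, and S9-C3 forms between the terminal sulfur and the carbon bearing the methoxy group. C4-N8 drops from a triple to a double bond, and C2-C3 drops to a single bond. The sulfur-nitrogen bond stays in place, and both formal charges are gone. The product `CO[C@H:3]1[CH2:2][C:4](c2cccc(C)c2)=[N:8][S:9]1` holds a new five-membered ring of sulfur, nitrogen and three carbons. In it C3 is a stereocentre bearing the methoxy group, one hydrogen, sulfur and the ring methylene C2, and C4 bears the aryl ring, the double bond to N8 and the new bond to C2. Counted from the separated molecules: electronic energies, gas phase, geometries from B3LYP-D3(BJ)/def2-SVP throughout. From B3LYP-D3(BJ)/def2-SVP to ωB97M-V/def2-TZVP this step's barrier goes from 4.0 kcal/mol to 9.4 kcal/mol: by +5.4 kcal/mol. In its class, 453 steps computed alike, the same change comes to +5.1 kcal/mol in the median and to between +4.1 kcal/mol and +6.2 kcal/mol in eight of ten: this step lies inside that span. In eight of ten or more of these steps the class's median, added to the barrier at B3LYP-D3(BJ)/def2-SVP, gave the barrier at ωB97M-V/def2-TZVP to within 1.1 kcal/mol: on a next step of the class computed alike allow for that much. On this step itself 4.0 kcal/mol with the median added gives 9.1 kcal/mol, 0.3 kcal/mol from the 9.4 kcal/mol at ωB97M-V/def2-TZVP: within that allowance.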